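Which bonds have to be made and broken, by their atom labels, in `C[C:2](C)=[N+:3](C(F)F)[BH3-:4]>>C[CH:2](C)[N:3](C(F)F)[BH2:4]`?

As drawn, from left to right, this step is a hydride shift from boron to carbon in the Lewis adduct of a borane and an imine. The step starts from the Lewis adduct of the borane and the imine, and the B-N bond stays; the saddle point and the path are computed here for that adduct alone, in the gas phase.

What do you have on the left? B4 carries three hydrogens, H4 among them, and a formal negative charge. N3, its neighbour, carries a formal positive charge and a difluoromethyl group, and it is joined to C2 by a double bond. C2 bears two methyl groups. Now, what has to change? You make H4-C2 and you break B4-H4: H4 passes from B4 to C2. C2-N3 drops to a single bond. And what do you find on the right? C2 carries the former H4 beside its two methyl groups, B4 carries two hydrogens, and B4 and N3 are both formally neutral.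

Every barrier is taken from the reactant at its lowest located minimum; all barriers rest on electronic energies from B3LYP-D3(BJ)/def2-SVP; nothing was optimised in a solvent model: the gas-phase geometries are kept, and the energy in such a model is computed on them as they are. For this step the calculation gives a barrier of 22.6 kcal/mol in the gas phase and of 23.7 kcal/mol in a conductor-like polarizable continuum model of toluene: a change of +1.1 kcal/mol. In the class as counted, 108 steps, a median shift of +1.4 kcal/mol is found, and a span of +1.0 kcal/mol to +1.8 kcal/mol for eight of ten; this step is one of the counted; it lies within that span. With a further step of the class in view, the estimate of the barrier in the conductor-like model of toluene is the value in the gas phase plus 1.4 kcal/mol, plus or minus 0.4 kcal/mol, the span's greatest distance from the median; the margin is on the shift alone, not on how true the continuum model is. Worked through for this step, 22.6 kcal/mol plus 1.4 kcal/mol equals 24.0 kcal/mol; the barrier computed in the conductor-like model of toluene is 23.7 kcal/mol; the two lie 0.3 kcal/mol apart, inside the margin; without the 1.4 kcal/mol of the rule the gap is 1.1 kcal/mol.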